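A: Look at `C[C:3](=O)[CH:1]1C[C:7](C)=[N:2][O:6]1`. It is a five-membered ring holding O6 and N2 next to each other. C1 is bonded to O6 and carries the acetyl group through the carbonyl carbon C3. C7 is doubly bonded to N2 and carries a methyl group. One methylene carbon joins C1 and C7.

B: And the product?

A: `C[C:3](=O)[C@@:7]1(C)C[CH-:1][O+:6]=[N:2]1`. The acetyl group now stands on C7, beside the methyl group. C1 keeps one hydrogen and is drawn with a negative charge, next to O6, which is drawn positive and doubly bonded to N2.

B: So the bond list is short.

A: C3-C7 forms and C1-C3 breaks. C7-N2 drops to a single bond in the drawing.

B: What would one say from the structures alone?

A: The forecaster reasoned that the product separates charge with nothing to spread either charge out (a mistake, since resonance shares the negative charge between C1 and N2). It reasoned that the step should therefore cost a great deal of energy, and that the barrier should lie close to the cost of making the product. The forecaster argued that neither the methyl group nor the acetyl group would ease the separation of charge in the gas phase. The forecaster concluded that the transition state would come late and would look like the product.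

B: And the sequence of the two bonds?

A: The forecaster pictured the acyl carbon swinging across the ring. It reasoned that C1-C3 should stretch a good deal before C3 could reach C7, so that the breaking bond would change earlier. The forecaster expected one continuous stage, with no plateau between phases.

B: Then walk the path. Conventions, please.

A: Two of them. On energies, what follows is electronic energy at B3LYP-D3(BJ)/def2-SVP in the gas phase wherever nothing else is named, with each barrier counted from the minimum at the reactant end of the path. On bonding, by bond order is meant the Wiberg bond order in the IAO basis.

B: Start at the reactant end. Where does C3 stand between its two partners?

A: 2% into the stretch of the path in which the bonds change, the electronic energy at B3LYP-D3(BJ)/def2-SVP in the gas phase stands at 21.0 kcal/mol above the minimum at the reactant end of the path; C3-C7 is 2.48 Å long (bond order 0.03), C1-C3 is 1.67 Å long (0.86).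

B: Next I would look for the top of the profile. Where does it lie?

A: The transition state comes at 65% of the stretch of the path in which the bonds change. The position: the blind forecast that the transition state would be late holds: judged by how far the bond changes have come, the transition state is late.

B: How high is it?

A: The path passes over a barrier in electronic energy above the minimum at the reactant end of the path at B3LYP-D3(BJ)/def2-SVP in the gas phase that comes to 61.7 kcal/mol. A single-point refinement on the same geometries yields a barrier in electronic energy above the minimum at the reactant end of the path at ωB97M-V/def2-TZVP//B3LYP-D3(BJ)/def2-SVP in the gas phase that comes to 66.3 kcal/mol.

B: Against the estimate made from the structures?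

A: The blind forecast of 60.0 kcal/mol for the barrier in electronic energy above the minimum at the reactant end of the path at B3LYP-D3(BJ)/def2-SVP in the gas phase lies 1.7 kcal/mol under the calculated value and counts as a hit.

B: Now the two carbon-carbon bonds. What can be said about their midpoints?

A: For the new bond, C3-C7 is half changed at 61% of the stretch of the path in which the bonds change. For the old one, C1-C3 is half changed at 51% of that stretch.

B: Does that fix a sequence?

A: As to sequence, the blind forecast that C1-C3 would change before C3-C7 along the path has the numbers leaning in its favour: they put C1-C3 ahead, though not by enough on every measure for a firm call.

B: Is there any pause on the way?

A: Regarding the shape of the path, the forecast that the path would run in one stage holds: the path runs in one stage.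

B: Finish at the product end. Look again at C3, and at the energy there.

A: 99% into the stretch of the path in which the bonds change, the electronic energy at B3LYP-D3(BJ)/def2-SVP in the gas phase stands at 53.4 kcal/mol above the minimum at the reactant end of the path; C3-C7 is 1.62 Å long (bond order 0.83), C1-C3 is 2.66 Å long (0.05).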